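`c1ccc([C:8]#[N+:2][S-:9])cc1.[CH2:4]=[CH2:7]`

I start with the drawing. A phenyl ring sits on C8. C8 is triple-bonded to N2, and N2 carries S9, which bears the formal negative charge. N2 bears the formal positive charge. The partner is ethylene, and C4 and C7 carry only hydrogens. Two bonds form: C8-C4 and S9-C7. C4-C7 drops to a single bond. C8-N2 goes from triple to double as drawn. The product `c1ccc(C2=NSCC2)cc1` holds a five-membered ring.

What would a forecaster make of that? The forecaster pictured one transition state with both new bonds forming together. It reasoned that the weak nitrogen-sulfur bond would make this dipole eager to deliver its sulfur. It judged that the large sulfur would reach the alkene from afar and that the transition state would be early. For the overall change, the forecaster reasoned that two pi bonds would give way to two new single bonds. It thought that the weak sulfur-carbon bond would temper the energy release. It argued that the dipole would start high in energy and that this energy would be released as the ring closed.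

I need an energy now. Energies are given in electronic energy at ωB97M-V/def2-TZVP//B3LYP-D3(BJ)/def2-SVP in the gas phase, unless something else is named, and a barrier is counted from the separated molecules. The calculation finds a barrier of 8.2 kcal/mol in electronic energy above the separated molecules at ωB97M-V/def2-TZVP//B3LYP-D3(BJ)/def2-SVP in the gas phase. The blind forecast of 11.0 kcal/mol for the barrier in electronic energy above the separated molecules at ωB97M-V/def2-TZVP//B3LYP-D3(BJ)/def2-SVP in the gas phase came out 2.8 kcal/mol too high. I settle the overall step next, where the computed result is a reaction energy of -52.9 kcal/mol in electronic energy between the separate, relaxed molecules of the two sides at ωB97M-V/def2-TZVP//B3LYP-D3(BJ)/def2-SVP in the gas phase. The blind forecast of -50.0 kcal/mol for the reaction energy in electronic energy between the separate, relaxed molecules of the two sides at ωB97M-V/def2-TZVP//B3LYP-D3(BJ)/def2-SVP in the gas phase came out 2.9 kcal/mol too high.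

Now I go back to the barrier and change the kind of energy, one term at a time. Zero-point energy is the vibrational energy that a molecule keeps even at absolute zero. With that term included, the saddle point carries a barrier of 9.6 kcal/mol in electronic energy with zero-point energy above the separated molecules at ωB97M-V/def2-TZVP//B3LYP-D3(BJ)/def2-SVP in the gas phase. I move on to enthalpy and find a barrier of 8.8 kcal/mol in enthalpy above the separated molecules at ωB97M-V/def2-TZVP//B3LYP-D3(BJ)/def2-SVP in the gas phase. Free energy is the next kind, and here I find a barrier of 20.0 kcal/mol in free energy (harmonic, 1 atm) above the separated molecules at ωB97M-V/def2-TZVP//B3LYP-D3(BJ)/def2-SVP in the gas phase. Now the low modes: the Grimme treatment brings a barrier of 20.3 kcal/mol in free energy (low modes after Grimme, 1 atm) above the separated molecules at ωB97M-V/def2-TZVP//B3LYP-D3(BJ)/def2-SVP in the gas phase. The standard state is the last switch. The harmonic treatment then gives a barrier of 18.1 kcal/mol in free energy (harmonic, 1 M) above the separated molecules at ωB97M-V/def2-TZVP//B3LYP-D3(BJ)/def2-SVP in the gas phase. With the Grimme treatment in place as well, I have a barrier of 18.4 kcal/mol in free energy (low modes after Grimme, 1 M) above the separated molecules at ωB97M-V/def2-TZVP//B3LYP-D3(BJ)/def2-SVP in the gas phase.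

One question remains: where does the count begin? A second start gives a barrier of 11.7 kcal/mol in electronic energy above the complex of the two partners at ωB97M-V/def2-TZVP//B3LYP-D3(BJ)/def2-SVP in the gas phase. I take the same start once more for free energy, and the calculation has a barrier of 15.8 kcal/mol in free energy (harmonic, 1 atm) above the complex of the two partners at ωB97M-V/def2-TZVP//B3LYP-D3(BJ)/def2-SVP in the gas phase.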